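`O=[c:6]1[o:8][c:3](-c2ccc(C3CC3)s2)[n:7][s:2]1`

A: The reactant holds a five-membered ring. C3 bears a thiophene ring, and that thiophene carries a cyclopropyl group at the other carbon next to its sulfur. C3 also sits between N7 and O8. C6 bears the carbonyl oxygen and sits between O8 and S2.

B: Write the step out.

A: As drawn: `O=[c:6]1[o:8][c:3](-c2ccc(C3CC3)s2)[n:7][s:2]1>>O=[C:6]=[O:8].c1cc([C:3]#[N+:7][S-:2])sc1C1CC1`

B: And its name?

A: As drawn, from left to right, this step is a loss of carbon dioxide from a 1,3,4-oxathiazol-2-one to a nitrile sulfide.

B: Which bonds change?

A: C3-O8 breaks and S2-C6 breaks. C3-N7 rises to a triple bond, and C6-O8 rises to a double bond.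

B: What would one expect for the barrier from these structures?

A: The forecaster reasoned that delocalization in the ring would have to be disrupted. It reasoned that two bonds must stretch at once while the dipole would only be starting to gain from its triple bond. The thienyl group should stabilize the dipole somewhat and should ease the barrier a little.

B: And for the energy of the products?

A: The forecaster expected carbon dioxide to pay back much of the cost of opening the ring. It reasoned that the nitrile sulfide would be a high-energy dipole with a weak nitrogen-sulfur bond. The forecaster concluded that these effects would nearly cancel and that the reaction would be slightly uphill.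

B: Then on to the calculation. What is the convention?

A: Here the level is ωB97M-V/def2-TZVP//B3LYP-D3(BJ)/def2-SVP in the gas phase and the energies are given in electronic energy, unless something else is named; a barrier is counted from the reactant at its lowest located minimum.

B: How high is the saddle point?

A: The calculation arrives at a barrier in electronic energy above the reactant at its lowest located minimum at ωB97M-V/def2-TZVP//B3LYP-D3(BJ)/def2-SVP in the gas phase that comes to 41.3 kcal/mol. The blind forecast of 32.0 kcal/mol for the barrier in electronic energy above the reactant at its lowest located minimum at ωB97M-V/def2-TZVP//B3LYP-D3(BJ)/def2-SVP in the gas phase lies 9.3 kcal/mol under the calculated value.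

B: What happens once vibrations enter the count?

A: The step then faces a barrier in electronic energy with zero-point energy above the reactant at its lowest located minimum at ωB97M-V/def2-TZVP//B3LYP-D3(BJ)/def2-SVP in the gas phase that comes to 39.1 kcal/mol. Next comes a barrier in enthalpy above the reactant at its lowest located minimum at ωB97M-V/def2-TZVP//B3LYP-D3(BJ)/def2-SVP in the gas phase that comes to 39.7 kcal/mol.

B: And the free energy of activation?

A: That is the difference in free energy between the transition state and the reactant, the quantity that enters a rate expression. The calculation places a barrier in free energy (harmonic, 1 atm) above the reactant at its lowest located minimum at ωB97M-V/def2-TZVP//B3LYP-D3(BJ)/def2-SVP in the gas phase that comes to 37.8 kcal/mol. The treatment of the soft vibrations brings a barrier in free energy (low modes after Grimme, 1 atm) above the reactant at its lowest located minimum at ωB97M-V/def2-TZVP//B3LYP-D3(BJ)/def2-SVP in the gas phase that comes to 38.3 kcal/mol.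

B: Does the standard state enter?

A: The two counterparts are a barrier in free energy (harmonic, 1 M) above the reactant at its lowest located minimum at ωB97M-V/def2-TZVP//B3LYP-D3(BJ)/def2-SVP in the gas phase that comes to 37.8 kcal/mol and a barrier in free energy (low modes after Grimme, 1 M) above the reactant at its lowest located minimum at ωB97M-V/def2-TZVP//B3LYP-D3(BJ)/def2-SVP in the gas phase that comes to 38.3 kcal/mol.

B: What if the count starts from the end of the path itself?

A: That zero gives a barrier in electronic energy above the minimum at the reactant end of the path at ωB97M-V/def2-TZVP//B3LYP-D3(BJ)/def2-SVP in the gas phase that comes to 41.3 kcal/mol.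

B: Where does the step lead?

A: The step has a 17.7 kcal/mol reaction energy in electronic energy between the minima at the two ends of the path at ωB97M-V/def2-TZVP//B3LYP-D3(BJ)/def2-SVP in the gas phase. The geometry method gives a 7.8 kcal/mol reaction energy in electronic energy between the minima at the two ends of the path at B3LYP-D3(BJ)/def2-SVP in the gas phase. The products come to a 21.9 kcal/mol reaction energy in electronic energy between the separate, relaxed molecules of the two sides at ωB97M-V/def2-TZVP//B3LYP-D3(BJ)/def2-SVP in the gas phase. The blind forecast of 3.0 kcal/mol for the reaction energy in electronic energy between the separate, relaxed molecules of the two sides at ωB97M-V/def2-TZVP//B3LYP-D3(BJ)/def2-SVP in the gas phase lies 18.9 kcal/mol under the calculated value.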